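What did the forecaster have to go on? Only the drawn structures, the list of bonds that change, and the question. The reactant is `C[CH2:4][C:2](=O)/[CH:9]=[CH:5]/N` and the product is `C[CH2:4][C@@H:5](N)[CH:9]=[C:2]=O`. No length, no bond order and no energy of the calculation was in view.

What can anyone read off the drawing? In the reactant the methylene carbon C4 of the ethyl group is bonded to the carbonyl carbon C2. In the product it is bonded to C5, the carbon that bears the amino group. So C4-C2 breaks and C4-C5 forms. Between the two ends lies C9. In the drawing C2-C9 rises to a double bond, and C9-C5 drops to a single bond. The reacting atoms C4, C2, C9 and C5 form a ring of four atoms at the transition state.

How high did the forecaster think the barrier would be? The forecaster reasoned that a saturated carbon has no lone pair and no low-lying orbital to help it bridge the two ends. It reasoned that nothing outside the molecule assists the shift. The amino group was thought to push electron density toward C2, and the forecaster judged that this would make C2 a poor place to lose a bond. The forecaster argued that the carbon receiving the ethyl group would gain nothing from the amino group either. A very demanding step was expected on all these counts.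

Where did the forecaster place the transition state? The forecaster thought the product would lie well above the reactant, since a conjugated system would be given up for a ketene and an amine-bearing stereocentre. The transition state should therefore look like the product, in the forecaster's view. It reasoned that C4-C2 would be stretched well beyond a single bond and that C4-C5 would be substantially made. Both distances were expected to be long, with C4 somewhat closer to C5 than to C2.

The RGD1 data set reports no path followed from this saddle point at a DFT level; it assigned the saddle point to this reaction with a trained classifier. The saddle point and the energies are the set's: electronic energies at B3LYP-D3/TZVP in the gas phase, each side as the set optimised it. Ours, at B3LYP-D3(BJ)/def2-SVP on the set's geometries, are the bond orders (Wiberg, IAO basis) and the IAO charges.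

How long is the bond that forms? The optimised saddle point has a C4-C5 distance of 2.26 Å at the transition state. On this distance, the forecast of 2.15 Å for C4-C5 was 0.11 Å too short, which counts as a hit.

And the bond that breaks? Its partner shows a C4-C2 distance of 2.09 Å. The forecast of 2.20 Å for C4-C2 was 0.11 Å too long, which counts as a hit. The guess that C4 would be closer to C5 than to C2, however, does not hold: C4 is closer to C2.

What do the bond orders say of the same two bonds? The calculation finds a bond order of 0.34 for C4-C5 and a bond order of 0.40 for C4-C2. The two bonds of the backbone come with a bond order of 1.51 for C2-C9 and a bond order of 1.11 for C9-C5.

How far has each changing bond come? As shares of the whole change: C4-C5 has made 34% of its change in bond order, and C4-C2 has made 59% of its change in bond order. Averaged, the two forming and breaking bonds have made 46% of their change in bond order on average. As to the position of the saddle point, the blind forecast that the transition state would be late does not hold: the saddle point is central.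

What does the step cost overall? Between the reactant and the product stands a reaction energy of 17.6 kcal/mol. The way back has a 55.5 kcal/mol reverse barrier above the product.

How high is the forward climb? It comes out as a barrier of 73.1 kcal/mol above the reactant. Here the blind forecast of 60.0 kcal/mol for the barrier was 13.1 kcal/mol too low.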